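How does `[S-][N+]#Cc1ccccc1` add across the triple bond of `CC#CCOC(C)=O`, and which way round does it go?

Let us begin with the bonds, and for that we need the atoms labelled. In `c1ccc([C:6]#[N+:9][S-:8])cc1` the two ends of the reacting chain are C6, which carries the phenyl ring, and S8, which carries the formal negative charge; N9 stands between them with the formal positive charge. In `CC(=O)OC[C:5]#[C:7]C` the triple bond runs between C5 and C7. C5 carries the methylene group that leads on to the acetate oxygen, and C7 carries a methyl group. Two new bonds have to be made: one from C6 to an alkyne carbon, and one from S8 to the other alkyne carbon. Nothing has to be broken outright. C6-N9 and C5-C7 are drawn as triple bonds in the two reactants, and both stand in the ring of the product.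

The alkyne has two different ends, so the two new bonds can be laid down in two ways. On path 2, C6-C5 and S8-C7 form: `c1ccc([C:6]#[N+:9][S-:8])cc1.CC(=O)OC[C:5]#[C:7]C>>CC(=O)OC[c:5]1[c:6](-c2ccccc2)[n:9][s:8][c:7]1C`. The phenyl-bearing carbon then stands next to the carbon with the acetate side chain, and sulfur stands next to the carbon with the methyl group. On path 1 the pairing is swapped, and C6-C7 and S8-C5 form: `c1ccc([C:6]#[N+:9][S-:8])cc1.CC(=O)OC[C:5]#[C:7]C>>CC(=O)OC[c:5]1[s:8][n:9][c:6](-c2ccccc2)[c:7]1C`. Here sulfur ends up beside the carbon with the acetate side chain, and the phenyl-bearing carbon beside the one with the methyl group. Each product has a five-membered ring holding three carbons, one nitrogen and one sulfur. The two products are isomers of each other.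

Progress along a path will be counted here through the order of a bond, and by bond order is meant the Wiberg bond order in the IAO basis, at B3LYP-D3(BJ)/def2-SVP. Now we have questions to put to each path. How long are the new bonds at the transition state? How far has each one come, and does one run ahead of the other? How high is the barrier on each path? And can the two paths be told apart?

Take path 2. The optimised saddle point on this path shows C6-C5 at 2.33 Å and S8-C7 at 2.68 Å at the transition state of path 2. On the bond-order measure, C6-C5 has made 19% of its change in bond order, and S8-C7 has made 20% of its change in bond order.

Now path 1, where C6 and S8 bond to the opposite alkyne carbons. Its saddle point has C6-C7 at 2.31 Å and S8-C5 at 2.68 Å at the transition state of path 1. Here too we can read the progress of each bond: C6-C7 has made 19% of its change in bond order, and S8-C5 has made 20% of its change in bond order.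

Next come the heights. Both paths start from the same two molecules. Energies are given in electronic energy at ωB97M-V/def2-TZVP//B3LYP-D3(BJ)/def2-SVP in the gas phase and a barrier is counted from the separated molecules, unless something else is named. Setting the two saddle points side by side, the barrier in electronic energy above the separated molecules at ωB97M-V/def2-TZVP//B3LYP-D3(BJ)/def2-SVP in the gas phase on path 1, 12.1 kcal/mol, and that on path 2, 11.2 kcal/mol, are about the same. Put as a gap, the barrier in electronic energy above the separated molecules at ωB97M-V/def2-TZVP//B3LYP-D3(BJ)/def2-SVP in the gas phase of path 2 and that of path 1 lie 0.9 kcal/mol apart, which counts as about the same.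

Can the calculation name one path over the other? Path 2 and path 1 lie too close to name a winner.

What about the transition states themselves: where do they stand between the reactants and the products? The transition state is early in both paths. And on each path, does one of the two new bonds run ahead of its partner? At the transition state of path 2, S8-C7 and C6-C5 are about equally far along, and at the transition state of path 1, S8-C5 and C6-C7 are about equally far along.

The two isomeric products are a separate matter, and they have energies of their own. The reaction energy in electronic energy between the separate, relaxed molecules of the two sides at ωB97M-V/def2-TZVP//B3LYP-D3(BJ)/def2-SVP in the gas phase on path 2, -86.3 kcal/mol, is lower than that on path 1, -84.3 kcal/mol.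

The two transition states also carry a second pair of barriers, from the method that produced the geometries. The barrier in electronic energy above the separated molecules at B3LYP-D3(BJ)/def2-SVP in the gas phase on path 1, 8.6 kcal/mol, is higher than that on path 2, 6.9 kcal/mol.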